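Look at the step as drawn: `[BH3-:9][NH3+:1].c1coc([C:3](C2CC2)=[O:5])n1>>[BH2:9][NH2:1].c1coc([C@H:3](C2CC2)[OH:5])n1`. C3 is a ketone carbon bonded to O5, and it carries two groups: a cyclopropyl ring and an oxazole ring, joined through the ring carbon that lies between the ring oxygen and the ring nitrogen. In the other molecule B9 and N1 are bonded to each other, with a formal minus charge on boron and a formal plus charge on nitrogen. B9 carries H9 and N1 carries H1.

As drawn, from left to right, this step is a transfer of two hydrogens from an amine borane to a carbonyl group.

On the right, the former H9 sits on C3 and the former H1 sits on O5. The bonds H9-C3 and H1-O5 form, H1-N1 and B9-H9 break, and C3-O5 drops to a single bond. How high is the climb to the saddle point of this change? And which number stands for its height, given that one saddle point can be quoted in several ways?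

Energies are given in electronic energy at ωB97M-V/def2-TZVP//B3LYP-D3(BJ)/def2-SVP in the gas phase, unless something else is named, and a barrier is counted from the separated molecules. On that convention the step has a barrier of 8.2 kcal/mol in electronic energy above the separated molecules at ωB97M-V/def2-TZVP//B3LYP-D3(BJ)/def2-SVP in the gas phase.

Now go through the kinds of energy at that same saddle point. With zero-point energy counted, the step shows a barrier of 6.7 kcal/mol in electronic energy with zero-point energy above the separated molecules at ωB97M-V/def2-TZVP//B3LYP-D3(BJ)/def2-SVP in the gas phase. In enthalpy it shows a barrier of 5.8 kcal/mol in enthalpy above the separated molecules at ωB97M-V/def2-TZVP//B3LYP-D3(BJ)/def2-SVP in the gas phase.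

The free energy of activation is the free energy of the saddle point minus that of the starting molecules, the quantity that rate theory ties to how fast a step goes.

The harmonic treatment gives a barrier of 17.8 kcal/mol in free energy (harmonic, 1 atm) above the separated molecules at ωB97M-V/def2-TZVP//B3LYP-D3(BJ)/def2-SVP in the gas phase. Treating the low modes differently gives a barrier of 18.5 kcal/mol in free energy (low modes after Grimme, 1 atm) above the separated molecules at ωB97M-V/def2-TZVP//B3LYP-D3(BJ)/def2-SVP in the gas phase. A change of standard state gives a barrier of 15.9 kcal/mol in free energy (harmonic, 1 M) above the separated molecules at ωB97M-V/def2-TZVP//B3LYP-D3(BJ)/def2-SVP in the gas phase. With the low modes treated that way, the same change gives a barrier of 16.6 kcal/mol in free energy (low modes after Grimme, 1 M) above the separated molecules at ωB97M-V/def2-TZVP//B3LYP-D3(BJ)/def2-SVP in the gas phase.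

Now keep the geometries and change the level. With the saddle point and the minima on both sides kept as optimised at B3LYP-D3(BJ)/def2-SVP, the barrier in electronic energy above the separated molecules in the gas phase comes to 3.0 kcal/mol at B3LYP-D3(BJ)/def2-SVP, 12.6 kcal/mol at B3LYP/6-31G(d), 6.3 kcal/mol at M06-2X/def2-TZVP, 3.3 kcal/mol at PBE0-D3(BJ)/def2-TZVP and 8.2 kcal/mol at ωB97M-V/def2-TZVP. Measured against the level of the geometries, in electronic energy in the gas phase, the change from B3LYP-D3(BJ)/def2-SVP to B3LYP/6-31G(d)//B3LYP-D3(BJ)/def2-SVP raises the barrier, counted from the separated molecules, by 9.6 kcal/mol. In the same way, in electronic energy in the gas phase, the change from B3LYP-D3(BJ)/def2-SVP to M06-2X/def2-TZVP//B3LYP-D3(BJ)/def2-SVP raises the barrier, counted from the separated molecules, by 3.3 kcal/mol. For the remaining level, in electronic energy in the gas phase, the change from B3LYP-D3(BJ)/def2-SVP to PBE0-D3(BJ)/def2-TZVP//B3LYP-D3(BJ)/def2-SVP moves the barrier, counted from the separated molecules, by 0.3 kcal/mol, which counts as about the same.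

Where does the step lead? The step has a reaction energy in electronic energy between the minima at the two ends of the path at B3LYP-D3(BJ)/def2-SVP in the gas phase that comes to -8.6 kcal/mol. The step also has a reaction energy in electronic energy between the minima at the two ends of the path at ωB97M-V/def2-TZVP//B3LYP-D3(BJ)/def2-SVP in the gas phase that comes to -11.8 kcal/mol.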